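The bonds to be made in `C[CH:1]=[N+:7]=[N-:8].CC[CH:3]=[S:9]>>CC[C@@H:3]1[N:8]=[N:7][C@@H:1](C)[S:9]1` are C1-S9 and N8-C3, and none has to be broken outright. The step drawn here, read from left to right, is a 1,3-dipolar cycloaddition of a diazo compound to a thiocarbonyl group.

What are the two partners? The diazo partner is diazoethane: C1 carries a methyl group and one hydrogen and is double-bonded to N7, which bears a positive formal charge. N7 is double-bonded in turn to the terminal N8, which bears a negative formal charge. The other partner is propanethial: C3 carries an ethyl group and one hydrogen and is double-bonded to S9.

What becomes of the old double bonds? C1-N7 drops to a single bond, and S9-C3 drops to a single bond.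

What stands on the product side? One neutral molecule with a ring of five atoms, running C1, S9, C3, N8, N7 and back to C1. N7 and N8 are joined by a double bond, and both formal charges are gone. C1 and C3 are stereocentres, each drawn with a defined configuration.

The two levels differ in how the energy is computed, not in the structures: the geometries are those of B3LYP-D3(BJ)/def2-SVP; electronic energies in the gas phase are used throughout; by reaction energy is meant the difference between the separate, relaxed molecules of the two sides.

From M06-2X/def2-TZVP to ωB97M-V/def2-TZVP this step's reaction energy goes from -39.0 kcal/mol to -41.7 kcal/mol: the reaction energy shifts by -2.7 kcal/mol.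

Within the class, over 71 counted steps, shifts run from -4.0 kcal/mol to -2.6 kcal/mol in eight cases of ten, with a median of -3.3 kcal/mol; this step is among those counted and lies inside that span.

For a further step of this class, the class's rule gives that step's reaction energy at ωB97M-V/def2-TZVP as the one at M06-2X/def2-TZVP less 3.3 kcal/mol, give or take 0.7 kcal/mol, that span's farthest reach from its median; the margin tells how well the one level can stand in for the other in this class, not how accurate either is.

For this step the rule yields -39.0 kcal/mol less 3.3 kcal/mol, that is -42.3 kcal/mol; the value computed at ωB97M-V/def2-TZVP is -41.7 kcal/mol; the difference, 0.6 kcal/mol, is inside the margin.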